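Start with what sits around the reacting atoms in `C[CH2:3][C:4](O)(O)[CH:2]=O`. C4 is the crowded centre of the drawing in the plain sense of valence: it carries two hydroxyl groups, the formyl carbon C2 and the methylene carbon C3. C3 bears the hydrogen H3 and a methyl group. C2 is an aldehyde carbon with its own hydrogen and a double bond to oxygen. The products are `C[CH:3]=[C:4](O)O` and `[CH2:2]=O`. To get there, C3-H3 breaks, C2-H3 forms, C4-C2 breaks, and C4-C3 rises to a double bond. H3, C3, C4 and C2 are the reacting atoms, and they form a ring of four atoms at the transition state.

What would one make of this from the drawing alone? The forecaster reasoned that a hydrogen shift across so small a ring should be costly. It reasoned that the two hydroxyl groups on C4 would take up positive character as the bond to the formyl carbon stretches, and that this help should bring the cost down. The forecaster thought that C2 would accept H3 with hydride-like character. From this push and pull the forecaster concluded that C4-C2 would change before C2-H3. The forecaster pictured the heavy atoms already parting while the hydrogen was still being delivered, so it expected a late transition state. The forecaster expected one stage with no intermediate, since it thought that neither a separated acyl fragment nor an ion pair would be a minimum.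

Now to the computed path, from the reactant end onward. Two conventions come with it: what follows is electronic energy at B3LYP-D3(BJ)/def2-SVP in the gas phase wherever nothing else is named, with each barrier counted from the minimum at the reactant end of the path, and by bond order is meant the Wiberg bond order in the IAO basis.

The place to look near the start is the hydrogen and its two carbon neighbours, with an eye on the carbon-carbon bond that has to go: at 22% of the stretch of the path in which the bonds change the electronic energy at B3LYP-D3(BJ)/def2-SVP in the gas phase is 47.8 kcal/mol above the minimum at the reactant end of the path, with C2-H3 at 1.49 Å (bond order 0.22), C3-H3 at 1.25 Å (0.68), C4-C2 at 1.58 Å (0.86).

Where does the top of the hill lie? The transition state comes at 43% of the stretch of the path in which the bonds change. On its position, the blind forecast that the transition state would be late does not hold: judged by how far the bond changes have come, the transition state is central.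

How high is that top? The path passes over a barrier in electronic energy above the minimum at the reactant end of the path at B3LYP-D3(BJ)/def2-SVP in the gas phase that comes to 66.4 kcal/mol. A single-point energy on the same geometry yields a barrier in electronic energy above the minimum at the reactant end of the path at ωB97M-V/def2-TZVP//B3LYP-D3(BJ)/def2-SVP in the gas phase that comes to 69.3 kcal/mol. Set against the height of the path, the blind forecast of 52.0 kcal/mol for the barrier in electronic energy above the minimum at the reactant end of the path at B3LYP-D3(BJ)/def2-SVP in the gas phase came out 14.4 kcal/mol too low.

Next comes the question of which bond moves when. For the bond that the hydrogen leaves, C3-H3 reaches half of its change at 32% of the stretch of the path in which the bonds change. For the bond that it makes, C2-H3 reaches half of its change at 34% of that stretch. The carbon-carbon bond has its own mark: C4-C2 reaches half of its change at 61% of that stretch. Along the path C3-H3 changes before C4-C2. The blind forecast that C4-C2 would change before C2-H3 along the path does not hold: along the path C4-C2 lags behind C2-H3.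

Is there any pause between the hydrogen's move and the parting of the carbons? Regarding the course of the path as a whole, the forecast that the path would run in one stage holds: along the path the bonds change in one stage.

What remains is to see how the two fragments stand near the product end, where the distance between C4 and C2 is the thing to watch: at 96% of the stretch of the path in which the bonds change the electronic energy at B3LYP-D3(BJ)/def2-SVP in the gas phase is 33.4 kcal/mol above the minimum at the reactant end of the path, with C2-H3 at 1.11 Å (bond order 0.90), C3-H3 at 2.28 Å (0.00), C4-C2 at 2.12 Å (0.18).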